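The question is which bonds change in `FC(F)(F)c1ccc([C:4]#[CH:5])cc1.Cl[B:3](Cl)[Cl:7]>>FC(F)(F)c1ccc(/[C:4](=[CH:5]/[B:3](Cl)Cl)[Cl:7])cc1`, how the barrier of this step depends on the way it is computed, and what that says for a next step of its kind. Two bonds have to be made, C5-B3 and C4-Cl7, and one has to be broken, B3-Cl7. The step drawn here, read from left to right, is a haloboration of an alkyne, boron and the halogen adding to one side over four centres. The first reactant, `[CH:5]#[C:4]c1ccc(C(F)(F)F)cc1`, is a benzene ring with two substituents para to each other: a trifluoromethyl group and an ethynyl group. Within the ethynyl group, C4 is the internal carbon, bonded to the ring and joined to C5 by a triple bond, and C5 is the terminal carbon, which bears one hydrogen. The second reactant, `Cl[B:3](Cl)[Cl:7]`, is boron trichloride, a neutral molecule in which B3 bears three chlorine atoms, one of them Cl7. The four reacting atoms thus start as two separate pairs, C4 with C5 in one molecule and B3 with Cl7 in the other, and the step exchanges partners between them. C5-C4 drops from a triple to a double bond. In the product, `FC(F)(F)c1ccc(/[C:4]([Cl:7])=[CH:5]/[B:3](Cl)Cl)cc1`, C4 now bears the ring and Cl7, C5 bears its hydrogen and B3, and B3 is left with two chlorine atoms besides its new bond to carbon. As drawn, B3 and Cl7 stand cis across the double bond. Both barriers are electronic energies in the gas phase, counted from the separated molecules, on geometries from B3LYP-D3(BJ)/def2-SVP. Between B3LYP/def2-SVP and B3LYP-D3(BJ)/def2-SVP this step's barrier moves by -7.0 kcal/mol: from 16.2 kcal/mol to 9.2 kcal/mol. That move has a median of -8.0 kcal/mol in its class (53 steps computed alike) and runs from -10.4 kcal/mol to -6.1 kcal/mol in eight of ten: this step lies inside that span. For a next step of this class computed alike, add the class's median to its barrier at B3LYP/def2-SVP and allow 2.4 kcal/mol either way for the barrier at B3LYP-D3(BJ)/def2-SVP: of the steps counted, eight of ten or more bear that out. Taken as it is, this step's barrier at B3LYP/def2-SVP misses the one at B3LYP-D3(BJ)/def2-SVP by 7.0 kcal/mol; once the median is added the distance is 1.0 kcal/mol (the sum: 8.2 kcal/mol): within the allowance. The 53 steps counted include this step.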